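The diene `C[Si](C)(C)O[C:7]([CH:4]=[CH2:3])=[CH2:9]` carries its trimethylsilyl ether oxygen on the internal carbon C7. C7 is bonded directly to the terminal methylene C9 and to C4, and C4 carries the other terminal methylene, C3. C9 is thus a neighbour of the oxygen-bearing carbon, while C4 lies between that carbon and C3. Neither reacting end of the diene bears a substituent. The alkyne `N#C[C:2]#[CH:5]` is different at its two ends: its triple bond joins C5, which bears one hydrogen, to C2, which bears the cyano group. Each molecule has two distinct ends, so a six-membered carbon ring can close in two ways.

The para path is `C[Si](C)(C)O[C:7]([CH:4]=[CH2:3])=[CH2:9].N#C[C:2]#[CH:5]>>C[Si](C)(C)O[C:7]1=[CH:4][CH2:3][C:2](C#N)=[CH:5][CH2:9]1`, in which C3-C2 and C9-C5 form. The meta path is `C[Si](C)(C)O[C:7]([CH:4]=[CH2:3])=[CH2:9].N#C[C:2]#[CH:5]>>C[Si](C)(C)O[C:7]1=[CH:4][CH2:3][CH:5]=[C:2](C#N)[CH2:9]1`, in which C3-C5 and C9-C2 form. In both drawn products C4-C7 rises to a double bond, C3-C4 and C7-C9 drop to single bonds, and C2-C5 is left as a double bond of the ring. Each product keeps the silyl ether oxygen on C7 and the cyano group on C2, and C3 and C9 become ring methylenes. The two products are isomers. In the para product C2 stands opposite C7 in the ring, whereas in the meta product C9 is the one atom between C2 and C7. The fork therefore lies entirely in which end of the alkyne meets which end of the diene.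

From the structures alone, the forecaster reasoned that the oxygen would push electron density through the diene and make C9 its most nucleophilic end. The forecaster reasoned that the cyano group would leave C5 as the most electrophilic carbon of the alkyne. The forecaster thought that C3 and C2 would be the weaker sites. The forecaster argued that the para path would pair the two strongest sites. The forecaster expected that the meta path would cross a strong site of one molecule with a weak site of the other. The forecaster expected that the para path would have the lower barrier.

Here the level is ωB97M-V/def2-TZVP//B3LYP-D3(BJ)/def2-SVP in the gas phase, energies are told in electronic energy and a barrier is measured from the separated molecules, save where something else is named. On the barriers themselves, the blind forecast that the para path would have the lower barrier does not hold: the barrier in electronic energy above the separated molecules at ωB97M-V/def2-TZVP//B3LYP-D3(BJ)/def2-SVP in the gas phase on the meta path, 19.5 kcal/mol, and that on the para path, 20.0 kcal/mol, are about the same.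

How far has each path travelled at its saddle point? In each, the reacting atoms form a ring of six atoms, and the question for the discussion is how much of its change each new bond has made there. By bond order is meant the Wiberg bond order in the IAO basis, at B3LYP-D3(BJ)/def2-SVP. Starting with the para path, C3-C2 stands at 15% of its change in bond order at the para transition state, and C9-C5 stands at 41% of its change in bond order. Put as a contrast between the two bonds, at the para transition state, C3-C2 is less advanced than C9-C5. The meta path joins the other pair of atoms: C3-C5 stands at 35% of its change in bond order at the meta transition state, and C9-C2 stands at 20% of its change in bond order. In the same terms, at the meta transition state, C3-C5 is further along than C9-C2.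

The two barriers can now be placed beside each other: the barrier in electronic energy above the separated molecules at ωB97M-V/def2-TZVP//B3LYP-D3(BJ)/def2-SVP in the gas phase of the para path and that of the meta path lie 0.5 kcal/mol apart, which counts as about the same. The meta path and the para path lie too close to name a winner.

What, then, can be said of the two saddle points as a pair? Two questions can be put to the forming bonds: how far they have come on average, and how evenly they have come. On the average share, the mean share of their change in bond order that the two forming bonds have made at the meta transition state, 28%, and that at the para transition state, 28%, are about the same. The synchronicity takes up the second question: the synchronicity at the meta transition state, 0.73, is larger than that at the para transition state, 0.54. As for the position of the saddle points along the reaction coordinate, the transition state is early in both paths.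

The drawn products remain to be compared, and for these two isomers the reaction energy in electronic energy between the separate, relaxed molecules of the two sides at ωB97M-V/def2-TZVP//B3LYP-D3(BJ)/def2-SVP in the gas phase on the meta path, -68.4 kcal/mol, and that on the para path, -68.5 kcal/mol, are about the same. One further pair of barriers completes the account: the barrier in electronic energy above the separated molecules at B3LYP-D3(BJ)/def2-SVP in the gas phase on the meta path, 12.5 kcal/mol, and that on the para path, 12.0 kcal/mol, are about the same.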